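How far along its path does the saddle point of this step lie, and how does the step stand among its like?

Let us begin with what the drawing gives us, the groups on and next to the reacting atoms, and here is the whole reaction: `O=[C:4]1[C@H:2]2[C@H](c3c(F)c(F)c(F)c(F)c3F)C[C@H:6]([CH:1]=[CH:9]2)[O:5]1>>O=[C:4]=[O:5].Fc1c(F)c(F)c([C@@H]2C[CH:6]=[CH:1][CH:9]=[CH:2]2)c(F)c1F`. Take the left side. C2 is a bridgehead carbon that carries one hydrogen. Its neighbours are the carbonyl carbon C4, the alkene carbon C9, and a saturated ring carbon that bears a pentafluorophenyl group, the one substituent on the skeleton. C6 is the other bridgehead and also carries one hydrogen. Its neighbours are the oxygen O5, the alkene carbon C1, and a plain methylene carbon, which is in turn joined to the carbon with the aryl group. C4 carries a doubly bonded oxygen and is joined to O5, and this pair forms the ester bridge between C2 and C6. C1 and C9 each carry one hydrogen and are joined by a double bond, and they form the second bridge. The saturated pair of carbons forms the third. The aryl group therefore stands on a carbon beside C2 and on none of the reacting atoms, and C6 has the methylene carbon beside it.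

As drawn, from left to right, this step is a retro-Diels-Alder loss of carbon dioxide from the bicyclic adduct of a 2-pyrone and an alkene.

Now read across the arrow. Two bonds break in this step: C2-C4 and C6-O5. That releases the ester bridge, and C4 leaves with both of its oxygens as carbon dioxide, `O=[C:4]=[O:5]`. In that molecule O5-C4 rises to a double bond. The six carbons left behind stay joined in one ring, and the drawing of `Fc1c(F)c(F)c([C@H]2[CH:2]=[CH:9][CH:1]=[CH:6]C2)c(F)c1F` shows how its bonds are rearranged. C2-C9 rises to a double bond, C1-C6 rises to a double bond, and C9-C1 drops to a single bond. The two former bridgeheads are now alkene carbons. The carbon with the pentafluorophenyl group and the methylene carbon remain saturated, and they keep every bond they had on the left side. The product ring is thus a cyclohexadiene with the aryl group on a saturated carbon beside C2.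

Counted from the minimum at the reactant end of the path, the energies are electronic, at B3LYP-D3(BJ)/def2-SVP in the gas phase; how far a bond has come is measured by the share made of its change in Wiberg bond order from end to end of the path.

The step has a barrier of 31.4 kcal/mol and a reaction energy of -8.7 kcal/mol.

At the saddle point C2-C4 measures 1.78 Å (bond order 0.60) and C6-O5 measures 2.20 Å (bond order 0.26).

There the two breaking bonds have come 53% of their way on the mean; in its class, 246 steps computed alike, the median is 54% and eight of ten lie between 53% and 55%: this step lies at the lower edge of that span, within a point of its end.

Halved at the median of their reaction energies, -9.5 kcal/mol, these steps show a median of 54% at the saddle points of the more downhill half and of 54% in the other half: within a point of each other: in this class the two halves do not part; this step is of the less downhill half.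

Its class beside two others computed alike, in the order of their median reaction energies; each gives that median and the median of how far the bonds have come at the saddle points: 72 steps of the kind a 1,3-dipolar cycloaddition of a nitrile oxide to a thiocarbonyl group: -35.0 kcal/mol, 23%; this step's own class, 246 steps: -9.5 kcal/mol, 54%; 328 steps of the kind a loss of carbon monoxide from a furan-2,3-dione to an alpha-oxoketene: +19.0 kcal/mol, 68%.

Of every 100 steps of this step's class 0 have the bond in C2-C4's place further along at the saddle point, 100 the one in C6-O5's place, and in 0 the two are level or no call can be made; in this step C6-O5 is the further along.

Within one point of the median of this step's class: there lie eight of ten or more of its steps, and so much a next step of the class has to allow for. At the more reliable ωB97M-V/def2-TZVP the median reaction energy for the 1,3-dipolar cycloaddition of a nitrile oxide to a thiocarbonyl group would be about -45 kcal/mol in place of -35.0 kcal/mol.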